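The reaction `C[Si](C)(C)[C@@H:6]1[C:8](=O)[CH:2]=[C:1]1c1ncco1>>C[Si](C)(C)/[CH:6]=[C:1](/c1ncco1)[CH:2]=[C:8]=O` has one bond to break, C8-C6, and every other change lies between atoms that stay joined on both sides. The step drawn here, read from left to right, is an electrocyclic ring opening of a cyclobutenone to a vinylketene. The reactant is a four-membered carbon ring holding a ketone and one ring double bond. In it C8 is the carbonyl carbon, C2 and C1 are the two carbons of the ring double bond, and C6 is the saturated ring carbon, a stereocentre as drawn. C6 carries a hydrogen and a trimethylsilyl group. C2 carries a hydrogen, and C1 carries an oxazole ring, attached through the ring carbon that lies between its oxygen and nitrogen. The product is an open chain of the same four carbons, running from C6 through C1 and C2 to C8. With C8-C6 broken, C8-C2 rises to a double bond, and C8 now carries double bonds to C2 and to oxygen. C1-C6 rises to a double bond and C2-C1 drops to a single bond. The stereocentre at C6 is gone in the product. Across the C1-C6 double bond the trimethylsilyl group is drawn on the same side as C2 and opposite the oxazole ring. The geometries come from B3LYP-D3(BJ)/def2-SVP and stay the same at both levels; the energies are electronic, in the gas phase; reaction energies are differences between the reactant and the product, each at its lowest located minimum. From B3LYP-D3(BJ)/def2-SVP to ωB97M-V/def2-TZVP this step's reaction energy goes from -0.5 kcal/mol to 0.8 kcal/mol, a shift of +1.3 kcal/mol; the two levels give the reaction energy opposite signs. In this class, with 919 steps counted, the median shift is +2.6 kcal/mol, with eight of ten between +1.2 kcal/mol and +4.1 kcal/mol; among those counted, this step lies inside that span. With a further step of this class in hand, its reaction energy at B3LYP-D3(BJ)/def2-SVP plus 2.6 kcal/mol stands for the one at ωB97M-V/def2-TZVP, with a margin of 1.5 kcal/mol, that span's farthest reach from its median; such a margin covers the move from one level to the other and says nothing of the error left at the second. This step by the rule: -0.5 kcal/mol plus 2.6 kcal/mol comes to 2.1 kcal/mol, where ωB97M-V/def2-TZVP gives 0.8 kcal/mol; the difference, 1.3 kcal/mol, is inside the margin.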